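`C[C:6](=[O:5])[N:8](C)[SiH2:2]c1cccc(Cl)c1`

Look at the silicon: Si2 carries two hydrogens and an aryl ring with a chlorine on it, and it is bonded to N8. That nitrogen also bears a methyl group and is joined to C6, the carbonyl carbon of an acetyl group, with O5 as its oxygen. Here is the step as drawn: `C[C:6](=[O:5])[N:8](C)[SiH2:2]c1cccc(Cl)c1>>C/[C:6]([O:5][SiH2:2]c1cccc(Cl)c1)=[N:8]\C`. On the right-hand side Si2-O5 forms and Si2-N8 breaks, while C6-O5 drops to a single bond and N8-C6 rises to a double bond. As drawn, from left to right, this step is a 1,3-shift of a silyl group from nitrogen to oxygen.

Now a colleague asks you for the barrier of this step. What do you answer? Is there one number? Which kind of energy do you quote, and from which level? Let us fix the ground rules: unless something else is named, an energy here is an electronic energy at ωB97M-V/def2-TZVP on geometries from B3LYP-D3(BJ)/def2-SVP in the gas phase and a barrier is counted from the reactant at its lowest located minimum. On that footing the climb from reactant to saddle point comes out as an 11.7 kcal/mol barrier in electronic energy above the reactant at its lowest located minimum at ωB97M-V/def2-TZVP//B3LYP-D3(BJ)/def2-SVP in the gas phase.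

Now walk through the kinds of energy in turn. Include zero-point energy and you have an 11.0 kcal/mol barrier in electronic energy with zero-point energy above the reactant at its lowest located minimum at ωB97M-V/def2-TZVP//B3LYP-D3(BJ)/def2-SVP in the gas phase. What comes next? The enthalpy of activation is the enthalpy of the saddle point minus that of the reactant, each being the electronic energy plus zero-point energy, thermal energy and the pressure-volume term. For this saddle point the calculation reports a 10.7 kcal/mol barrier in enthalpy above the reactant at its lowest located minimum at ωB97M-V/def2-TZVP//B3LYP-D3(BJ)/def2-SVP in the gas phase. And free energy? With every mode harmonic, the step carries a 10.8 kcal/mol barrier in free energy (harmonic, 1 atm) above the reactant at its lowest located minimum at ωB97M-V/def2-TZVP//B3LYP-D3(BJ)/def2-SVP in the gas phase. With the low modes after Grimme, it carries an 11.1 kcal/mol barrier in free energy (low modes after Grimme, 1 atm) above the reactant at its lowest located minimum at ωB97M-V/def2-TZVP//B3LYP-D3(BJ)/def2-SVP in the gas phase. Which standard state, then? Taken at the other one, the harmonic treatment brings a 10.8 kcal/mol barrier in free energy (harmonic, 1 M) above the reactant at its lowest located minimum at ωB97M-V/def2-TZVP//B3LYP-D3(BJ)/def2-SVP in the gas phase. The treatment after Grimme brings an 11.1 kcal/mol barrier in free energy (low modes after Grimme, 1 M) above the reactant at its lowest located minimum at ωB97M-V/def2-TZVP//B3LYP-D3(BJ)/def2-SVP in the gas phase.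

Now hold the geometries still and swap the level instead. What does each one give? On the geometries optimised at B3LYP-D3(BJ)/def2-SVP, the saddle point's and those of the minima on both sides, the barrier in electronic energy above the reactant at its lowest located minimum in the gas phase comes to 14.0 kcal/mol at B3LYP-D3(BJ)/def2-SVP, 12.6 kcal/mol at B3LYP/6-31G(d), 15.3 kcal/mol at M06-2X/6-311+G(d,p), 11.3 kcal/mol at PBE0-D3(BJ)/def2-TZVP and 11.7 kcal/mol at ωB97M-V/def2-TZVP. Measure each against the geometry's own level. In the first comparison, going from B3LYP-D3(BJ)/def2-SVP to B3LYP/6-31G(d)//B3LYP-D3(BJ)/def2-SVP, in electronic energy in the gas phase, lowers the barrier, counted from the reactant at its lowest located minimum, by 1.4 kcal/mol. In the second, going from B3LYP-D3(BJ)/def2-SVP to M06-2X/6-311+G(d,p)//B3LYP-D3(BJ)/def2-SVP, in electronic energy in the gas phase, raises the barrier, counted from the reactant at its lowest located minimum, by 1.3 kcal/mol. In the third, going from B3LYP-D3(BJ)/def2-SVP to PBE0-D3(BJ)/def2-TZVP//B3LYP-D3(BJ)/def2-SVP, in electronic energy in the gas phase, lowers the barrier, counted from the reactant at its lowest located minimum, by 2.7 kcal/mol.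

Where does the step lead? The path ends with a reaction energy of 5.6 kcal/mol in electronic energy between the minima at the two ends of the path at B3LYP-D3(BJ)/def2-SVP in the gas phase. The step closes on a reaction energy of 3.8 kcal/mol in electronic energy between the minima at the two ends of the path at ωB97M-V/def2-TZVP//B3LYP-D3(BJ)/def2-SVP in the gas phase.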